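Look at the groups around the reacting atoms in `C[NH:1]/[C:4](N)=[N:7]\[CH3:6]>>C[NH:1][CH3:6].N[C:4]#[N:7]`: C4 carries an amino group, N1 a methyl group and a hydrogen, and N7 the methyl carbon C6. A class here gathers steps in which the same bonds change; in this step a carbon-nitrogen bond forms, two carbon-nitrogen bonds break and a carbon-nitrogen double bond becomes a triple bond; its fellow members are steps that start from one molecule, from a public data set, recomputed here. The sorting looks at the changing bonds and at which of them share an atom, at nothing beyond in the molecule; the members hold up to 9 non-hydrogen atoms. What is this molecule? It is a dimethylguanidine, with its central carbon C4 joined by a double bond to N7 and by single bonds to N1 and to the amino nitrogen. Which group changes its place? The methyl carbon C6 leaves N7 for N1: C6-N7 breaks and C6-N1 forms. And what happens at the central carbon? N1-C4 breaks, and C4-N7 rises to a triple bond. The four atoms N1, C4, N7 and C6 make up the ring of reacting atoms at the saddle point. What comes out? You get two molecules: dimethylamine `C[NH:1][CH3:6]`, in which N1 now bears two methyl groups and a hydrogen, and cyanamide `[N:7]#[C:4]N`, in which C4 bears the amino group and a triple bond to N7, and N7 is left with C4 as its only partner. The geometries come from B3LYP-D3(BJ)/def2-SVP; the barriers, electronic energies in the gas phase, count from the minimum at the reactant end of the path. -2.0 kcal/mol: by so much this step's barrier moves from M06-2X/def2-TZVP, 95.8 kcal/mol, to ωB97M-V/def2-TZVP, 93.8 kcal/mol. In its class, 36 steps computed alike, the same change comes to -1.3 kcal/mol in the median and to between -2.0 kcal/mol and -0.4 kcal/mol in eight of ten: this step lies at the lower edge of that span. The barrier at ωB97M-V/def2-TZVP of a next step computed alike is estimated by its barrier at M06-2X/def2-TZVP with the class's median added, give or take 0.9 kcal/mol: it held in eight of ten or more of these steps. With nothing added this step's barriers at M06-2X/def2-TZVP and at ωB97M-V/def2-TZVP lie 2.0 kcal/mol apart; adding the median gives 94.5 kcal/mol and leaves 0.7 kcal/mol: within the allowance. This step belongs to the 36 steps counted.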